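In the reaction `FC(F)(F)[C:1]#[N+:4][O-:3].FC(F)(F)Oc1ccc([C:5]#[N:6])cc1>>FC(F)(F)Oc1ccc(-[c:5]2[o:3][n:4][c:1](C(F)(F)F)[n:6]2)cc1`, two bonds have to be made, C1-N6 and O3-C5, and no bond has to be broken outright. The step drawn here, read from left to right, is a 1,3-dipolar cycloaddition of a nitrile oxide to a nitrile. The left side holds two separate molecules. The nitrile oxide is trifluoroacetonitrile oxide, `[O-:3][N+:4]#[C:1]C(F)(F)F`, a three-atom unit in which C1 is triple-bonded to N4 and N4 is singly bonded to O3. N4 carries a formal positive charge and O3 a formal negative charge, while C1 bears a trifluoromethyl group as its one substituent. The nitrile, `[N:6]#[C:5]c1ccc(OC(F)(F)F)cc1`, is a benzonitrile: its cyano group, with C5 triple-bonded to N6, stands on a benzene ring, and a trifluoromethoxy group stands para to the cyano group on that ring. N6 is the terminal atom of the cyano group and bears no substituent. The right side holds one molecule, `FC(F)(F)Oc1ccc(-[c:5]2[n:6][c:1](C(F)(F)F)[n:4][o:3]2)cc1`, with no formal charges and with every atom of the two reactants. Its new five-membered ring is an oxadiazole with one oxygen and two nitrogens: O3 and N4 are neighbours, and N6 stands alone between C1 and C5. The triple bond C1-N4 drops to a double bond in this ring, and the triple bond N6-C5 drops to a double bond as well. Both ring carbons carry an outward group, the trifluoromethyl group on C1 and the substituted benzene ring on C5. Both levels are run on one set of geometries, from B3LYP-D3(BJ)/def2-SVP; each reaction energy is taken between the separate, relaxed molecules of the two sides; the energies are electronic, in the gas phase. From M06-2X/def2-TZVP to ωB97M-V/def2-TZVP this step's reaction energy goes from -62.5 kcal/mol to -65.3 kcal/mol, a shift of -2.8 kcal/mol. In this class, with 66 steps counted, the median shift is -3.9 kcal/mol and eight of ten fall between -4.5 kcal/mol and -2.7 kcal/mol; this step, one of those counted, lies inside that span. For a further step in this class, its reaction energy at M06-2X/def2-TZVP less 3.9 kcal/mol stands for the one at ωB97M-V/def2-TZVP, usually to within 1.2 kcal/mol, as far as that span reaches from the median; such a margin covers the move from one level to the other and says nothing of the error left at the second. This step by the rule: -62.5 kcal/mol less 3.9 kcal/mol comes to -66.4 kcal/mol, against -65.3 kcal/mol at ωB97M-V/def2-TZVP, a gap of 1.1 kcal/mol, inside the margin.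

How often such an estimate holds was counted on some computed cases of the class; for further cases it may hold less often.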